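What actually happens, bond by bond, in `FC(F)(F)OC[C:9]#[CH:7].C[S:1][OH:5]>>C[S@@:1](/[CH:7]=[CH:9]/COC(F)(F)F)=[O:5]`?

Begin with what has to change. C9-H5 and C7-S1 are the new bonds, and O5-H5 breaks. C9-C7 is drawn triple on the left and double on the right, and S1-O5 goes from single to double. The step drawn here, read from left to right, is a syn addition of a sulfenic acid to an alkyne over five centres, giving the vinyl sulfoxide. Partner A is `[CH:7]#[C:9]COC(F)(F)F`, which bears C7 and C9, and partner B is `C[S:1][OH:5]`, which bears S1, H5 and O5.

Now look at the atoms involved. C7 is the terminal alkyne carbon and carries one hydrogen of its own. C9 carries the methylene group, which leads through an oxygen to the trifluoromethyl group. In partner B, S1 bears a methyl group and O5, and O5 bears H5. H5 has to pass from O5 to C9, and S1 has to attach to C7.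

That leaves several open questions. Does all this happen in a single stage, or is there an intermediate on the way? What do the reacting bonds look like at the saddle point? Which partner gives electrons? And what does the step cost?

Take the shape of the path. In the calculation, the path has a single stage. The optimised saddle point has C9-H5 at 1.58 Å and C7-S1 at 2.32 Å and O5-H5 at 1.09 Å at the transition state. The path starts from O5-H5 at 0.97 Å at the reactant end of the path and finishes with C9-H5 at 1.10 Å at the product end of the path and C7-S1 at 1.81 Å.

Lengths alone leave open how far each bond has travelled, so we turn to bond orders and charges. By bond order is meant the Wiberg bond order in the IAO basis, by charge the IAO charge, at B3LYP-D3(BJ)/def2-SVP. In these terms, the bond order of C9-H5 at the transition state, 0.26, is smaller than that of C7-S1, 0.43. C9-H5 stands at 28% of its change in bond order at the transition state, and O5-H5 stands at 29% of its change in bond order. O5-H5 and C9-H5 are about equally far along at the transition state, and along the path O5-H5 and C9-H5 change together. For the bond to sulfur, C7-S1 stands at 49% of its change in bond order at the transition state. On average the three forming and breaking bonds stand at 35% of their change in bond order, and the saddle point is early.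

Which way does the electron density go? Partner B has given up 0.23 e of charge at the transition state, and partner A has taken up 0.23 e of charge at the transition state. Two atoms are worth a look here, S1 and C9. The calculation has 0.33 e on S1 at the reactant end of the path against 0.64 e on S1 at the transition state. For the alkyne carbon it has -0.04 e on C9 at the reactant end of the path against -0.21 e on C9 at the transition state. The frontier orbitals of the two partners can be compared as well: the gap from the HOMO of partner A to the LUMO of partner B at B3LYP-D3(BJ)/def2-SVP, 7.9 eV, is larger than the gap from the HOMO of partner B to the LUMO of partner A at B3LYP-D3(BJ)/def2-SVP, 6.1 eV.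

How high, then, is the climb to this saddle point? Unless something else is named, an energy here is a free energy (low modes after Grimme, 1 atm) at ωB97M-V/def2-TZVP on geometries from B3LYP-D3(BJ)/def2-SVP in the gas phase and a barrier is counted from the separated molecules. On that footing the calculation gives a barrier of 23.3 kcal/mol at ωB97M-V/def2-TZVP//B3LYP-D3(BJ)/def2-SVP in the gas phase, in free energy (low modes after Grimme, 1 atm), above the separated molecules.

And where does the step end? The step to `C[S@](=O)/C=C/COC(F)(F)F` comes with a reaction energy of -19.3 kcal/mol at ωB97M-V/def2-TZVP//B3LYP-D3(BJ)/def2-SVP in the gas phase, in free energy (low modes after Grimme, 1 atm), between the separate, relaxed molecules of the two sides.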